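Exam question: trace the step `[CH3:3][OH:1].c1coc([C:8](C2CC2)=[O:2])c1>>[CH2:3]=[O:1].c1coc([C@H:8](C2CC2)[OH:2])c1` from the reactant end of its path to the product end, and state where its transition state lies and how high its barrier stands.

Answer: H3-C8 and H1-O2 have to form, and H3-C3 and O1-H1 have to break. Both hydrogens leave the same molecule, `[CH3:3][OH:1]`, in which H3 sits on C3, H1 sits on O1, and C3 is bonded to O1. Both arrive on the same carbonyl group of `[O:2]=[C:8](c1ccco1)C1CC1`, in which C8 is bonded to O2. The hydrogen on carbon goes to carbon, and the hydrogen on oxygen goes to oxygen. C3-O1 rises to a double bond, so `[CH2:3]=[O:1]` is one product. C3 carries three hydrogens in `[CH3:3][OH:1]` and keeps two of them in `[CH2:3]=[O:1]`. C8-O2 drops to a single bond, and C8 becomes a stereocentre in `[OH:2][C@H:8](c1ccco1)C1CC1`, bearing the former H3, O2, a furan ring and a cyclopropane ring. These two rings hold none of the atoms that exchange hydrogen.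

As drawn, from left to right, this step is an uncatalysed transfer of two hydrogens from an alcohol to a carbonyl group.

The path runs in one stage. For the bonds, charges are IAO charges and bond orders are Wiberg bond orders in the IAO basis. Throughout, unless something else is named, an energy here is an electronic energy at B3LYP-D3(BJ)/def2-SVP in the gas phase, and a barrier is counted from the complex of the two partners.

Where does the transition state lie? The transition state comes at 47% of the stretch of the path in which the bonds change. How high does it stand? The calculation gives a barrier of 38.5 kcal/mol in electronic energy above the complex of the two partners at B3LYP-D3(BJ)/def2-SVP in the gas phase. Beside it stands a barrier of 42.2 kcal/mol in electronic energy above the complex of the two partners at ωB97M-V/def2-TZVP//B3LYP-D3(BJ)/def2-SVP in the gas phase.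

How far have the four bonds come there? The four forming and breaking bonds have made 57% of their change in bond order at the transition state, on average: by that measure (under 40% early, over 60% late) it is central; where it lies on the way, in per cent of the stretch, is another measure. Of the two forming bonds, H1-O2 and H3-C8, which has come further at the transition state? At the transition state, H1-O2 is further along than H3-C8. How do the two bonds to H3 stand against each other there? H3-C3 and H3-C8 are about equally far along at the transition state. And the two bonds to H1? At the transition state, H1-O2 and O1-H1 are about equally far along.

The next atoms to look at are H3, on its way from C3 to C8, and H1, on its way from O1 to O2. 50% into the stretch of the path in which the bonds change, the electronic energy at B3LYP-D3(BJ)/def2-SVP in the gas phase stands at 37.8 kcal/mol above the complex of the two partners; H3-C8 is 1.29 Å long (bond order 0.54), H1-O2 is 1.06 Å long (0.60), H3-C3 is 1.41 Å long (0.38), O1-H1 is 1.36 Å long (0.27).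

Now the bonds to watch are H3-C3 and O1-H1, the two that break in this step. 99% into that stretch the energy stands at 27.8 kcal/mol; H3-C8 is 1.12 Å long (bond order 0.84), H1-O2 is 0.98 Å long (0.78), H3-C3 is 1.83 Å long (0.08), O1-H1 is 1.73 Å long (0.09).

The point at 99% of that stretch is not the path's end: its energy stands 10.2 kcal/mol above the minimum at the product end of the path. In the calculation, the step carries a 17.6 kcal/mol reaction energy in electronic energy between the minima at the two ends of the path at B3LYP-D3(BJ)/def2-SVP in the gas phase.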